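`C[N+:7](C)([C@@H:1](c1ccccc1)[CH:4]=[CH2:8])[O-:3]>>C[N:7](C)[O:3][CH2:8]/[CH:4]=[CH:1]/c1ccccc1`

`COC(OC)[C@H:1]([CH:4]=[CH2:8])[N+:7](C)(C)[O-:3]>>COC(OC)/[CH:1]=[CH:4]/[CH2:8][O:3][N:7](C)C`

The two reactions shown share their class: either one, taken from left to right as drawn, is a [2,3]-Meisenheimer rearrangement of an allylic amine oxide.

The single change between the two structures is the group on C1: a phenyl ring in the phenyl member, a dimethoxymethyl group in the dimethoxymethyl member. On the left-hand side of each reaction stands an amine oxide: N7 carries a formal positive charge and bears two methyl groups, C1 and O3, which carries a formal negative charge. C1 is a stereocentre that holds a hydrogen, the changed group and the vinyl unit of C4 and C8, with C8 as its methylene end. On the right-hand side stands a neutral open chain running from the dimethylamino nitrogen N7 through O3, C8 and C4 to C1, with a trans double bond between C4 and C1. In both members the right-hand side has the new bond C8-O3, and C1-N7 is lost. C4-C1 rises to a double bond, and C8-C4 drops to a single bond. The formal charges and the stereocentre at C1 are gone. On each side the changed group sits directly on C1, an atom whose bonds change: on the left C1 is bonded to N7; on the right it is one end of the double bond, with C4 and C8 between it and O3.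

The four numbers rest on the structures optimised at B3LYP-D3(BJ)/def2-SVP, on which the harmonic frequencies are computed at the same level; a difference of 1.0 kcal/mol or less is too close to call; above that, the lower reaction energy is the more negative or less positive one; neither the level nor the medium changes: each number is a reaction energy at B3LYP-D3(BJ)/def2-SVP in the gas phase; right-hand side less left-hand side, taken between the reactant and the product, each at its lowest located minimum: that is either member's reaction energy; a molecule's zero-point-corrected energy takes in, beside the electronic energy, the energy that its harmonic vibrations keep at absolute zero.

In electronic energy, -18.4 kcal/mol is computed as the reaction energy of the phenyl member, -14.2 kcal/mol as that of the dimethoxymethyl member, so that the phenyl member lies 4.2 kcal/mol lower.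

The phenyl member has a reaction energy of -18.5 kcal/mol in the zero-point-corrected energy, the dimethoxymethyl member one of -14.5 kcal/mol: the phenyl member is lower in reaction energy by 4.0 kcal/mol.

On paper, the dimethoxymethyl member's reaction forwards and the phenyl member's backwards add up to an exchange, whose energy is the dimethoxymethyl member's reaction energy less the phenyl member's.

The step from electronic energy to the zero-point-corrected energy changes the reaction energy of the phenyl member by -0.1 kcal/mol and that of the dimethoxymethyl member by -0.3 kcal/mol; the difference reads +4.2 kcal/mol in electronic energy and +4.0 kcal/mol in the zero-point-corrected energy and so changes by 0.2 kcal/mol.

For 128 counted pairs from 81 reactions of the class, one reaction energy shifts by 0.7 kcal/mol and a pair's difference by 0.1 kcal/mol (median sizes); in eight pairs out of ten the difference changes by 0.3 kcal/mol at most; a lower member is named in electronic energy in 81 pairs; in the zero-point-corrected energy that member stays lower in 78, gives way in none, and the call is too close in 3; this pair was itself counted for the class.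

On a further pair from this class, the difference in the zero-point-corrected energy can be put equal to the one in electronic energy, a rule that is off by 0.3 kcal/mol or less eight times out of ten; the lower member stays the lower in 78 of 81 pairs that can be ranked; a difference changes by 0.1 kcal/mol in the median, a reaction energy on its own shifts by 0.7 kcal/mol: at least twice as much; the 0.3 kcal/mol reflects how the differences scatter, not how accurate the harmonic treatment is.

This pair's own difference changes by 0.2 kcal/mol between the two settings, within the rule's 0.3 kcal/mol; and the phenyl member keeps the lower reaction energy from electronic energy to the zero-point-corrected energy.

How often such an estimate holds was counted on some computed cases of the class; for further cases it may hold less often.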